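In `C[C:2](C)([C:1]#[CH:5])[OH:3]>>C[C:2](C)=[C:1]=[CH:5][OH:3]`, O3-C5 has to be made and C2-O3 has to be broken: what barrier do two kinds of calculation give for this step, and what do steps of its class say about a next one?

Sorted by what happens to the bonds, this step stands with steps that start from one molecule, from two public data sets, recomputed alike, in which likewise a carbon-oxygen bond forms, a carbon-oxygen bond breaks, a carbon-carbon single bond becomes a double bond and a carbon-carbon triple bond becomes a double bond. For the class it counts which bonds change and which of them share an atom, nothing else in the molecule; no member has more than 8 non-hydrogen atoms.

The reactant is a tertiary alcohol that also carries a terminal alkyne. C2 bears two methyl groups, the hydroxyl oxygen O3 and the alkyne carbon C1. C1 is triple-bonded to C5 and has no substituent beyond its two carbon neighbours, and C5 bears one hydrogen. The three carbons C2, C1 and C5 form a chain with C1 in the middle, and O3 sits on one end of that chain. No atom carries a formal charge. C2-O3 breaks and O3-C5 forms, which places the hydroxyl group on the other end of the chain. C1-C5 drops to a double bond, and C2-C1 rises to a double bond. At the saddle point, the reacting atoms O3, C2, C1 and C5 form a ring of four atoms. The product is an allene with two new features: C1 stands between two double bonds, and C5 now bears the hydroxyl group beside its hydrogen, while C2 bears no oxygen.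

Electronic energies in the gas phase, barriers from the minimum at the reactant end of the path; both levels on geometries from B3LYP-D3(BJ)/def2-SVP. This step's barrier is 68.8 kcal/mol at M06-2X/def2-TZVP and 63.6 kcal/mol at ωB97M-V/def2-TZVP: it moves by -5.2 kcal/mol. The 34 steps of its class computed alike show -5.3 kcal/mol in the median for that change, eight of ten between -6.0 kcal/mol and -4.7 kcal/mol: this step lies inside that span. For a next step computed alike expect the barrier at ωB97M-V/def2-TZVP within 0.7 kcal/mol of its barrier at M06-2X/def2-TZVP plus the class's median: eight of ten or more of the counted steps lay inside. If nothing is added, this step's barrier at M06-2X/def2-TZVP is 5.2 kcal/mol off the one at ωB97M-V/def2-TZVP; with the median added the sum reads 63.5 kcal/mol and misses by 0.1 kcal/mol: within the allowance. The 34 steps counted include this step.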